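The dimethoxymethyl member: `COC(OC)[S@@+:1]([CH2-:3])[C:2](C)(C)[CH3:6]>>COC(OC)[S:1][CH3:3].C[C:2](C)=[CH2:6]`

The 3,5-difluorophenyl member: `C[C:2](C)([S@@+:1](c1cc(F)cc(F)c1)[CH2-:3])[CH3:6]>>Fc1cc(F)cc([S:1][CH3:3])c1.C[C:2](C)=[CH2:6]`

The two reactions shown share their class: either one, taken from left to right as drawn, is an alpha',beta elimination of a free sulfonium ylide over five centres, the ylide carbon taking the beta hydrogen, giving an alkene and a sulfide.

In both reactions the left-hand side is one molecule, a free sulfonium ylide. S1 carries a formal positive charge and the ylide carbon C3 a formal negative charge. S1 also holds a tert-butyl group through its quaternary carbon C2, and H6 sits on C6, one of the three methyl carbons of that group. The right-hand side of each reaction is two molecules: the same alkene in both members, and a sulfide in which C3 is now a methyl group on neutral S1. The same bonds change in both members. H6-C3 forms, H6-C6 breaks and C2-S1 breaks. C6-C2 rises to a double bond. The one group that differs is the third substituent on S1, and it stands directly on that atom on both sides, with none of its own bonds changing. In the dimethoxymethyl member, the carbon attached to S1 carries two methoxy groups. In the 3,5-difluorophenyl member, the attached carbon belongs to a benzene ring, and the two fluorine atoms sit further off on that ring.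

Both reaction energies are defined alike: the difference between the separate, relaxed molecules of the two sides, with the left-hand side subtracted; two reaction energies within 1.0 kcal/mol of each other are too close to call; otherwise the more negative one is named as the lower; the structures of reactants and products were optimised once, at B3LYP-D3(BJ)/def2-SVP, and both levels use them; gas phase and electronic energy are common to the four reaction energies.

For the reaction energy at M06-2X/def2-TZVP the calculation returns -32.4 kcal/mol for the dimethoxymethyl member and -32.1 kcal/mol for the 3,5-difluorophenyl member, 0.3 kcal/mol from each other: no lower member is named.

At ωB97M-V/def2-TZVP the reaction energy of the dimethoxymethyl member is -32.4 kcal/mol and that of the 3,5-difluorophenyl member -30.8 kcal/mol; the two differ by 1.6 kcal/mol, with the dimethoxymethyl member the lower.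

Subtracting the dimethoxymethyl member's reaction energy from the 3,5-difluorophenyl member's gives the energy of a formal exchange: the 3,5-difluorophenyl member's reaction forwards, the dimethoxymethyl member's backwards.

Between M06-2X/def2-TZVP and ωB97M-V/def2-TZVP the shifts in reaction energy are 0.0 kcal/mol for the dimethoxymethyl member, +1.3 kcal/mol for the 3,5-difluorophenyl member; the difference was +0.3 kcal/mol and becomes +1.6 kcal/mol: a change of 1.3 kcal/mol.

For this class the count runs over 45 pairs, which draw on 38 reactions: a reaction energy shifts by 0.9 kcal/mol in the median, a difference by 0.4 kcal/mol (sizes only); eight in ten differences change by 0.9 kcal/mol at most; of 30 pairs with a lower member at M06-2X/def2-TZVP, that member is still the lower at ωB97M-V/def2-TZVP in 27, the other one in none, and the call is too close in 3; this pair was itself counted for the class.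

Given a further pair from this class, the difference at ωB97M-V/def2-TZVP can be put equal to the one at M06-2X/def2-TZVP, a rule that is off by 0.9 kcal/mol or less eight times out of ten; in 27 of the 30 ranked pairs the lower member stays the same; for a single reaction energy the median shift is 0.9 kcal/mol: at least twice a difference's 0.4 kcal/mol; what is measured is the change of level, not the error of either level.

For this pair the rule is off by 1.3 kcal/mol, a miss outside the 0.9 kcal/mol that covers eight pairs in ten; at M06-2X/def2-TZVP no lower member can be named, while at ωB97M-V/def2-TZVP the dimethoxymethyl member lies lower.

How often such an estimate holds was counted on some computed cases of the class; for further cases it may hold less often.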